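What can be read off the reactant `C=[C:9](/[N:4]=[NH+:1]\[CH2-:7])[CH2:3]O`? C9 is an alkene carbon that carries three things: a terminal methylene group, the hydroxymethyl carbon C3 and the nitrogen N4. N4 is drawn with a double bond to N1, which bears a hydrogen and a formal positive charge. N1 is bonded to C7, a methylene carbon drawn with a formal negative charge.

Which bonds have to change to give the product `C=[C:9]=[N:4][NH:1][CH2:7][CH2:3]O`? C3-C7 forms and C3-C9 breaks. The hydroxymethyl carbon thus sits on C9 in the reactant and on C7 in the product. In the product C9 is drawn with two double bonds, one to the methylene group and one to N4, the N4-N1 double bond has dropped to a single bond, and no formal charges remain. The atoms C3, C9, N4, N1 and C7 make up a ring of five atoms at the saddle point.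

What would one expect from the structures alone? The forecaster pictured a displacement at C3, with C7 as the attacking carbon and C9 as the leaving group. It reasoned that the five-membered ring would deny the two a collinear arrangement around C3, and that this should add to a barrier which it thought intrinsically costly for an alkyl shift. The forecaster reasoned that the ring should keep both partial bonds fairly short, with the breaking one expected to be the shorter of the two. By bond order, it expected the cleavage to be further advanced than the formation.

The energies are electronic energies at B3LYP-D3/TZVP in the gas phase, each side as the set optimised it: the energies and the saddle point come from the RGD1 data set, which assigned the saddle point to this reaction with a trained classifier and reports no path followed from it at a DFT level. Ours are the bond orders (Wiberg, IAO basis) and the IAO charges, at B3LYP-D3(BJ)/def2-SVP on the set's geometries.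

How long are the two partial bonds? The calculation gives C3-C7 at 2.23 Å and C3-C9 at 2.14 Å at the transition state. On the forming bond: the forecast of 2.20 Å for C3-C7 is 0.03 Å shorter than the calculated value and counts as a hit. On the breaking bond: the forecast of 2.10 Å for C3-C9 is 0.04 Å shorter than the calculated value and counts as a hit.

How far has each bond come? On their shares: C3-C7 has made 42% of its change in bond order, and C3-C9 has made 56% of its change in bond order. On the two changing bonds: the blind forecast that C3-C9 would be further along than C3-C7 at the transition state has the numbers leaning in its favour: they put C3-C9 ahead, though not by enough on every measure for a firm call.

Where does the saddle point stand between the two sides? By the calculation, this is a central transition state.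

How high is the climb? The calculation gives a barrier above the reactant that comes to 46.3 kcal/mol. On this height: the blind forecast of 27.0 kcal/mol for the barrier lies 19.3 kcal/mol under the calculated value.

How do the two sides compare? The calculation gives a reaction energy of -11.4 kcal/mol. For the way back it gives a reverse barrier above the product that comes to 57.7 kcal/mol.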